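At the reactant end of the path, before any bond has started to change, there is one molecule, the left side of `C[C@H:7]1[N:9]=[N:3][CH2:4][CH:8]=[C:1]1C1OCCO1>>C/[CH:7]=[C:1](\C1OCCO1)[CH:8]=[CH2:4].[N:9]#[N:3]`. The step drawn here, read from left to right, is a retro-Diels-Alder loss of dinitrogen from a 3,6-dihydropyridazine to a diene.

I walk round the ring of the reactant the way I check any drawing: C7, N9, N3, C4, C8, C1 and back to C7, six atoms in all. The two nitrogens stand side by side in the ring, joined by the double bond N3-N9, and neither carries any group. The other double bond of the ring is C1-C8. C7 and C4 are the two ring carbons bonded to nitrogen, and both are saturated. C4 is a plain methylene, with two hydrogens and no substituent. C7 carries one hydrogen and a methyl group, and it is the one stereocentre of the molecule. C8 carries one hydrogen. C1 carries no hydrogen; its substituent is a five-membered dioxolane ring, bonded through the acetal carbon that holds both oxygens. The methyl group and the dioxolane ring stand on neighbouring carbons, C7 and C1.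

Now the changes, read off the two sides of the drawing. C7-N9 breaks and C4-N3 breaks, and these are the two bonds that go. The two nitrogens leave as `[N:9]#[N:3]`, and N3-N9 rises to a triple bond. The carbon chain that remains runs C7, C1, C8, C4. C7-C1 rises to a double bond, C8-C4 rises to a double bond, and C1-C8 drops to a single bond. No bond joins two atoms that were apart in the reactant: each change among these four carbons is a change of order on a bond already drawn. That chain is the diene `[CH2:4]=[CH:8]/[C:1](=[CH:7]/C)C1OCCO1`, with a bare methylene at C4 and the dioxolane ring still on C1. The stereocentre at C7 is gone in the diene, where C7 is an alkene carbon with the methyl group and one hydrogen.

How far a bond has come means the share that it has made of its change in Wiberg bond order between the path's two ends; energies are electronic, at B3LYP-D3(BJ)/def2-SVP, in the gas phase, counted from the minimum at the reactant end of the path. This step's barrier is 9.2 kcal/mol and its reaction energy -28.5 kcal/mol. The saddle point in numbers: C7-N9 1.85 Å (bond order 0.57) and C4-N3 1.83 Å (bond order 0.59). There the two breaking bonds have come 39% of their way on the mean; in its class, 274 steps computed alike, the median is 38% and eight of ten lie between 35% and 41%: this step lies inside that span. Of these steps the half with a reaction energy of -31.5 kcal/mol or under has its saddle points at a median of 38%, the other half at 39%: within a point of each other: in this class the two halves do not part; this step is of the less downhill half. Three classes, computed alike and ordered by their median reaction energies, each with that median and, behind it, the median of how far the bonds have come at its saddle points: this step's class, 274 steps: -31.5 kcal/mol, 38%; a transfer of two hydrogens from an amine borane to a carbonyl group, 97 steps: -15.3 kcal/mol, 38%; a loss of dihydrogen from a cyclohexa-1,4-diene to an arene, 45 steps: -3.4 kcal/mol, 47%. In this step's class the bonds have come within 3 points of the class's median in eight of ten or more of the steps: so much to allow for on a next step of the class.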